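Groups at the reacting atoms first, straight off the drawing: `O=[C:7]([CH:8]=[N+:4]=[N-:2])[CH2:5]CF>>[N:2]#[N:4].O=[C:7]=[CH:8][CH2:5]CF`. The step drawn here, read from left to right, is a Wolff rearrangement.

The starting molecule is an open-chain diazo ketone with a single fluorine at the end of its chain. C7 is the carbonyl carbon: it carries the carbonyl oxygen and has two carbon neighbours, C8 and C5. C8 is the diazo carbon: it carries one hydrogen and is bonded to C7 and to N4. In the diazo group, N4 carries the formal plus charge and the terminal N2 the formal minus charge, and the molecule as a whole is neutral. C5 is a methylene carbon, and its other carbon neighbour is the methylene carbon that bears the fluorine. That carbon and its fluorine are bystanders as drawn: none of their bonds stands among the changes. There is no ring in the reactant or in either product.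

Now the bonds, on the two products. Two bonds break and one forms. C8-N4 breaks, and N4 and N2 leave as a separate molecule of dinitrogen; N4-N2, drawn as a double bond in the diazo group, is a triple bond there. C5-C7 breaks and C5-C8 forms, so the fluorinated two-carbon chain has changed its point of attachment from C7 to C8. C7-C8 rises to a double bond, and the other product is a ketene: C7 bears the oxygen and C8 through two double bonds, and C8 bears its hydrogen and C5.

Counted from the reactant at its lowest located minimum: electronic energies, gas phase, geometries from B3LYP-D3(BJ)/def2-SVP throughout. This step's barrier reads 37.3 kcal/mol at M06-2X/def2-TZVP and 33.2 kcal/mol at ωB97M-V/def2-TZVP, a move by -4.1 kcal/mol. Eight of ten of the 97 steps of its class computed alike show a move between -4.3 kcal/mol and -3.7 kcal/mol, with a median of -4.0 kcal/mol: this step lies inside that span. A next step of this class computed alike: its barrier at M06-2X/def2-TZVP plus the class's median, give or take 0.3 kcal/mol, is what to expect at ωB97M-V/def2-TZVP: it held in eight of ten or more of these steps. This step's own sum, 33.3 kcal/mol, misses its barrier at ωB97M-V/def2-TZVP by 0.1 kcal/mol: within the allowance.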